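`O=[C:9]1[CH2:6][C@H:2](c2ccc(C(F)(F)F)cc2)[O:5]1`

Which bonds change in this step, and what do I allow for when I read its barrier?

Start with the groups at the reacting atoms: a hydrogen and a para-trifluoromethylphenyl group on C2, two hydrogens on C6 next to it, and a carbonyl oxygen on C9, in this reaction as drawn: `O=[C:9]1[CH2:6][C@H:2](c2ccc(C(F)(F)F)cc2)[O:5]1>>O=[C:9]=[CH2:6].FC(F)(F)c1ccc([CH:2]=[O:5])cc1`. As drawn, from left to right, this step is a [2+2] cycloreversion of a beta-lactone to a ketene and a carbonyl compound. Now take the reactant slowly. It is `O=[C:9]1[CH2:6][C@H:2](c2ccc(C(F)(F)F)cc2)[O:5]1`, and its ring is four-membered. Go round that ring and you meet C9, C6, C2 and O5: C9 is bonded to C6 and to O5, and C2 is bonded to C6 and to O5. C9 and O5 belong to the cyclic ester group, with O5 as its ring oxygen. C2 is a stereocentre as drawn, and it is the carbon bonded directly to the phenyl ring. The trifluoromethyl group stands on the ring carbon opposite the one bonded to C2. C6 carries nothing beyond its two hydrogens and its two ring neighbours.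

Every bond of the ring is among the changes. Two bonds break, C6-C2 and O5-C9, and these are opposite sides of the ring, with no atom in common. C6-C9 rises to a double bond, and C2-O5 rises to a double bond. On the right stand two molecules and no ring of the reacting atoms. One is the ketene `[CH2:6]=[C:9]=O`, where C9 now bears two double bonds, one of them new, to C6. The other is the aldehyde `[O:5]=[CH:2]c1ccc(C(F)(F)F)cc1`, where C2 bears a new double bond to O5 and is a stereocentre no longer.

On geometries from B3LYP-D3(BJ)/def2-SVP throughout: electronic energies in the gas phase, with barriers from the reactant at its lowest located minimum. This step's barrier is 46.9 kcal/mol at B3LYP/def2-SVP and 46.9 kcal/mol at B3LYP-D3(BJ)/def2-SVP: it moves by 0.0 kcal/mol. In its class, 161 steps computed alike, the same change comes to -0.6 kcal/mol in the median and to between -1.1 kcal/mol and 0.0 kcal/mol in eight of ten: this step lies at the upper edge of that span. Add the class's median to a barrier at B3LYP/def2-SVP: in eight of ten or more of these steps the sum lay within 0.6 kcal/mol of the barrier at B3LYP-D3(BJ)/def2-SVP; on a next step of the class allow for as much. Held against this step: the sum, 46.3 kcal/mol, lies 0.6 kcal/mol from the barrier at B3LYP-D3(BJ)/def2-SVP, 46.9 kcal/mol: inside the allowance. B3LYP-D3(BJ)/def2-SVP puts this step's barrier too low: on the same geometries ωB97M-V/def2-TZVP gives 54.2 kcal/mol.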